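`O=[C:4]([N:2]=[N+:9]=[N-:8])[c:1]1cccc(F)c1>>[N:8]#[N:9].O=[C:4]=[N:2][c:1]1cccc(F)c1`

`O=[C:4]([N:2]=[N+:9]=[N-:8])[c:1]1ccccc1Cl>>[N:8]#[N:9].O=[C:4]=[N:2][c:1]1ccccc1Cl`

Taken from left to right as drawn, each of the two reactions is a Curtius rearrangement.

One change separates the two structures: the aryl group on C4 is 3-fluorophenyl in the 3-fluorophenyl member and 2-chlorophenyl in the 2-chlorophenyl member. In both, the left-hand side is one molecule, an acyl azide: C4 carries the carbonyl oxygen, the ring through C1, and the azide chain N2, N9, N8, attached through N2. The right-hand side is two molecules: dinitrogen, made of N8 and N9, and an aryl isocyanate, with the chain oxygen, C4, N2 and the ring attached to N2 through C1. The right-hand side has a C1-N2 bond that the left-hand side lacks. Gone are C1-C4 and N2-N9. C4-N2, drawn single on the left, rises to a double bond, and N9-N8, drawn double on the left, rises to a triple bond. The changed group is the halogen-bearing ring, and C1, its point of attachment, is itself an atom whose bonds change. In the 3-fluorophenyl member the fluorine stands on a ring carbon two ring bonds from C1, on each side of the reaction. In the 2-chlorophenyl member the chlorine stands on the ring carbon next to C1, again on each side.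

Neither the kind of energy nor the level changes: each number is an electronic reaction energy at B3LYP-D3(BJ)/def2-SVP; the same structures, those optimised in the gas phase, are used in both media; one definition serves both members: right-hand side less left-hand side, taken between the separate, relaxed molecules of the two sides; which member has the lower, that is the more negative, reaction energy is said only for differences above 1.0 kcal/mol.

In the gas phase the reaction energy of the 3-fluorophenyl member is -44.2 kcal/mol and that of the 2-chlorophenyl member -50.1 kcal/mol: a difference of 5.9 kcal/mol, and the 2-chlorophenyl member lies lower.

Taken in a conductor-like polarizable continuum model of toluene, the reaction energy is -43.9 kcal/mol in the 3-fluorophenyl member's case and -49.2 kcal/mol in the 2-chlorophenyl member's; the difference comes to 5.3 kcal/mol, and the lower value belongs to the 2-chlorophenyl member.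

The difference, the 2-chlorophenyl member's reaction energy less the 3-fluorophenyl member's, is itself a reaction energy: that of a formal exchange, the 2-chlorophenyl member's reaction run forwards and the 3-fluorophenyl member's run backwards.

The step from the gas phase to the conductor-like model of toluene changes the reaction energy of the 3-fluorophenyl member by +0.3 kcal/mol and that of the 2-chlorophenyl member by +0.9 kcal/mol: the difference goes from -5.9 kcal/mol to -5.3 kcal/mol, a change of 0.6 kcal/mol.

The count for this class covers 297 pairs built from 203 reactions: by size, reaction energies shift by 0.3 kcal/mol in the median and differences change by 0.2 kcal/mol; eight in ten differences change by no more than 0.5 kcal/mol; 148 pairs can be ranked in the gas phase, and in the conductor-like model of toluene the ranking is unchanged in 139, reversed in none and lost, as too close, in 9; this pair was itself counted for the class.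

In the case of one more pair from this class, estimate the difference in the conductor-like model of toluene by the one in the gas phase; eight times out of ten the two lie within 0.5 kcal/mol; of the 148 ranked pairs the ranking survives in 139; single reaction energies are shifted more, but less than twice as much: 0.3 kcal/mol against 0.2 kcal/mol in the median; the accuracy of the continuum model is not what these counts test.

Carried over unchanged, this pair's difference would be off by 0.6 kcal/mol, outside the 0.5 kcal/mol allowed; and the 2-chlorophenyl member keeps the lower reaction energy from the gas phase to the conductor-like model of toluene.

How often such an estimate holds was counted on some computed cases of the class; for further cases it may hold less often.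

The gas-phase reaction energies are better taken from ωB97M-V/def2-TZVP, which on the same geometries gives -53.3 kcal/mol for the 3-fluorophenyl member and -59.1 kcal/mol for the 2-chlorophenyl member.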